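`CC[N+:6](=[CH2:2])[O-:5].CC/[CH:3]=[N:7]/C`

Five atoms make up the ring in which the bonds change: C2, N6, O5, C3 and N7. The reaction as drawn is `CC[N+:6](=[CH2:2])[O-:5].CC/[CH:3]=[N:7]/C>>CC[N:6]1[CH2:2][N:7](C)[C@@H:3](CC)[O:5]1`. The step drawn here, read from left to right, is a 1,3-dipolar cycloaddition of a nitrone to an imine. Take the left side as it stands. N6 bears an ethyl group and the positive charge; it holds C2, a methylene end, by a double bond and O5, which carries the negative charge, by a single bond. In the partner, C3 bears an ethyl group and a hydrogen, N7 bears a methyl group, and the two are joined by a double bond. On the right the five atoms are closed into one ring, with neither formal charge left. C2-N7 forms, and O5-C3 forms: two bonds form. C2-N6 drops to a single bond, and N7-C3 drops to a single bond. The path in question is the endo one, with the ethyl group on C3 pointing to the side of N6. The drawing ends there: distances, energies and the order of events must come from the calculation alone.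

For what comes next, the bond orders are of Wiberg's kind, in the IAO basis. The setting, unless another is named: electronic energy, B3LYP-D3(BJ)/def2-SVP, the gas phase, with a barrier measured from the complex of the two partners.

How far apart do C2 and N7 stand, and O5 and C3? In the calculation, 4% of the way along the stretch of the path in which the bonds change, the electronic energy at B3LYP-D3(BJ)/def2-SVP in the gas phase lies 8.2 kcal/mol above the complex of the two partners; C2-N7 measures 2.72 Å (bond order 0.04), O5-C3 measures 2.50 Å (0.07).

The same two pairs of atoms, C2 with N7 and O5 with C3, stay in view from here on. Where does the transition state lie? The transition state is reached at 59% of the stretch of the path in which the bonds change. How high is that saddle point? The computed climb comes out as a 20.9 kcal/mol barrier at B3LYP-D3(BJ)/def2-SVP in the gas phase, in electronic energy, above the complex of the two partners. Beside it stands a 21.7 kcal/mol barrier at ωB97M-V/def2-TZVP//B3LYP-D3(BJ)/def2-SVP in the gas phase, in electronic energy, above the complex of the two partners.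

Each bond deserves its own check. Do C2-N7 and O5-C3 change together, or one after the other? Along the path O5-C3 and C2-N7 change together. The path has a single stage. Where does each of the two reach the midpoint of its change? C2-N7 reaches half of its change at 63% of the stretch of the path in which the bonds change, and O5-C3 reaches half of its change at 62% of that stretch. And at the saddle point itself, is O5-C3 or C2-N7 the further along? At the transition state, O5-C3 and C2-N7 are about equally far along. How far along their change do the two stand there? At the transition state the two forming bonds stand, on average, at 44% of their change in bond order; under 40% counts as early and over 60% as late, so it is central; the per cent of the stretch measures something else, the place on the way.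

What do C2-N7 and O5-C3 measure on the way to that saddle point? On the computed path, 51% of the way along the stretch of the path in which the bonds change, the electronic energy at B3LYP-D3(BJ)/def2-SVP in the gas phase lies 20.1 kcal/mol above the complex of the two partners; C2-N7 measures 2.15 Å (bond order 0.31), O5-C3 measures 2.06 Å (0.32).

The point at 51% of that stretch is not the path's end: its energy stands 33.8 kcal/mol above the minimum at the product end of the path. The calculation gives a -13.7 kcal/mol reaction energy at B3LYP-D3(BJ)/def2-SVP in the gas phase, in electronic energy, between the minima at the two ends of the path.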